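On seeing the two structures, the forecaster thought at once of a dipolar cycloaddition: a chain of three nitrogens closing across a carbon-carbon triple bond. Partner A is `C[N+:4](=[NH:8])[NH-:7]`, which bears N4, N7 and N8, and partner B is `[CH:1]#[C:6]C(C)=O`, which bears C1 and C6. In partner A the methyl group sits on N4, the middle nitrogen, which carries the formal positive charge. N7, at one end of the chain, carries the formal negative charge, and N8, at the other end, is joined to N4 by a double bond. In partner B the acetyl group sits on C6, and C1 is the end of the triple bond, carrying its hydrogen. The bonds to make are N8-C1 and N7-C6, and with them a five-membered ring closes. N8-N4 drops to a single bond. C1-C6, a triple bond in partner B, is drawn as a double bond in the product, and the acetyl group stays on C6. The formal charges of partner A are gone from the drawing of the product.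

The forecaster reasoned that partner A would be an electron-rich dipole. It reasoned that the acetyl group would lower the acceptor orbital of the triple bond, and it judged the two partners to be well matched. It expected some extra cost because a triple bond must bend on the way in. From the match and the bending the forecaster inferred a figure for the barrier above the complex of the two partners.

To the forecaster, the two forming bonds should differ. The forecaster argued that the acetyl group would polarize the triple bond and make C1 the more electrophilic carbon. It expected the acetyl-bearing C6 to be the slower partner for N7. It therefore expected N8-C1 at the transition state to be noticeably shorter than N7-C6, and it guessed a figure for each. From the barrier, the ring closure and those forming distances, the forecaster concluded that the transition state would sit centrally between complex and product.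

Now for the computed path. Barriers are counted from the complex of the two partners; unless something else is named they are given in electronic energy, in the gas phase, at ωB97X-D/def2-TZVP//B3LYP-D3(BJ)/def2-SVP. The calculation gives an 18.4 kcal/mol barrier in electronic energy above the complex of the two partners at ωB97X-D/def2-TZVP//B3LYP-D3(BJ)/def2-SVP in the gas phase. The blind forecast of 12.0 kcal/mol for the barrier in electronic energy above the complex of the two partners at ωB97X-D/def2-TZVP//B3LYP-D3(BJ)/def2-SVP in the gas phase lies 6.4 kcal/mol under the calculated value. For the step from end to end, the computed path has a reaction energy of -42.6 kcal/mol in electronic energy between the minima at the two ends of the path at ωB97X-D/def2-TZVP//B3LYP-D3(BJ)/def2-SVP in the gas phase.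

Next comes the geometry of the saddle point, where a chemist wants to know how close the reacting atoms have got. The optimised structure has N8-C1 at 1.96 Å at the transition state. The forecast of 2.15 Å for N8-C1 is 0.19 Å longer than the calculated value. On the acetyl side the structure has N7-C6 at 2.25 Å. The forecast of 2.35 Å for N7-C6 is 0.10 Å longer than the calculated value and counts as a hit. The two new bonds then settle at N8-C1 at 1.41 Å at the product end of the path and N7-C6 at 1.43 Å.

Lengths give only part of what a chemist wants to know here, so the bond orders and the charges come next. The charges are IAO charges and the bond orders are of Wiberg's kind, in the IAO basis, at B3LYP-D3(BJ)/def2-SVP. In the saddle-point structure the new bonds carry an N8-C1 bond order of 0.48 at the transition state and an N7-C6 bond order of 0.31. The bonds of the old skeleton stand at a C1-C6 bond order of 2.37, an N8-N4 bond order of 1.28 and an N4-N7 bond order of 1.36. Charge moves between the molecules as well: partner A has given up 0.14 e of charge at the transition state, and partner B has taken up 0.14 e of charge at the transition state. Atom by atom, the calculation shows a charge of -0.45 e on N8 at the reactant end of the path and a charge of -0.36 e on N8 at the transition state. The other end of the nitrogen chain has a charge of -0.49 e on N7 at the reactant end of the path and a charge of -0.38 e on N7 at the transition state.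

Last comes the question of where this structure stands along the path. N8-C1 has covered 43% of the way to its product bond order, and N7-C6 has covered 28% of the way to its product bond order. On average the two forming bonds stand at 35% of their change in bond order. As to the look of the transition state, the blind forecast that the transition state would be central does not hold: this is an early transition state.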